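The bonds to make and break can be read from `C[Si](C)(C)C[C@H:3](C)[C:4](=O)[N:8]=[N+:1]=[N-:5]>>C[Si](C)(C)C[C@H:3](C)[N:8]=[C:4]=O.[N:1]#[N:5]`: C3-N8 forms, C3-C4 breaks and N8-N1 breaks. One bond forms and two break, and one molecule on the left gives two on the right.

Which group changes its partner? C3 is the stereocentre. It bears a hydrogen, a methyl group and a methylene that carries the trimethylsilyl group, and on the left its fourth neighbour is the carbonyl carbon C4. The three small partners stay on C3 on both sides of the arrow. On the right, N8 stands in the place of C4, and the stereo mark at C3 is drawn the same way on both sides. So C3 with all its substituents passes from a carbon to the nitrogen next to that carbon.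

What becomes of the azide chain? On the left, N8 is bonded to C4 and doubly bonded to N1, and N1 is doubly bonded to N5. N1 bears a formal plus charge and N5 a formal minus charge. Once N8-N1 breaks, N1 and N5 leave as a neutral molecule of nitrogen, and N1-N5 stands there as a triple bond.

What remains at C4 and N8? C4-N8 rises to a double bond. C4 keeps its doubly bonded oxygen, and N8 now links C3 to C4, so the acyl azide has become an isocyanate with no formal charges. The silicon and its carbons are untouched. C3-N8, C3-C4, N8-N1, C4-N8 and N1-N5 all change in the same step.

How high is the saddle point that joins these structures?

Energies are electronic, at B3LYP-D3(BJ)/def2-SVP; the barrier is counted from the minimum at the reactant end of the path; each number in a solvent rests on single points at the gas-phase geometries and is set against the gas phase; 0.5 kcal/mol or less counts as about the same. The calculation finds a barrier of 34.1 kcal/mol in the gas phase. Acetonitrile lowers the barrier by 1.4 kcal/mol in the conductor-like model and lowers it by 0.7 kcal/mol in SMD. Toluene lowers the barrier by 0.8 kcal/mol in the conductor-like model and lowers it by 0.1 kcal/mol in SMD: the second counts as about the same as in the gas phase. Of the two solvents in the conductor-like model, acetonitrile gives the lower barrier, by 0.6 kcal/mol.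

The charges are IAO charges. The labelled atoms are, as drawn, the stereocentre C3, the carbonyl carbon C4 and the three azide nitrogens N8, N1 and N5; at them C3-N8 forms, C3-C4 and N8-N1 break, C4-N8 rises to a double bond and N1-N5 ends as a triple bond. Signs aside, the labelled atoms bear 0.42 e less charge at the transition state than at the reactant end of the path. Take 100 steps computed alike whose labelled atoms bear over 0.10 e less charge, signs aside, at the transition state: acetonitrile in the conductor-like model lowers the barrier in 31 of them, leaves it about the same in 36 and raises it in 33; this step is among the 31 with the lower barrier; in SMD acetonitrile lowers this step's barrier. This step's gas-phase barrier is better taken from ωB97M-V/def2-TZVP, which on the same geometries gives 26.6 kcal/mol.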